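`Fc1cc(F)cc([C:3]2=[CH:2][CH2:4][CH:11]=[CH:8][CH2:10]2)c1>>Fc1cc(F)cc(-[c:3]2[cH:2][cH:4][cH:11][cH:8][cH:10]2)c1.[H][H]`

`F[C:3]1=[CH:2][CH2:4][CH:11]=[CH:8][CH2:10]1>>F[c:3]1[cH:2][cH:4][cH:11][cH:8][cH:10]1.[H][H]`

Read from left to right, both reactions drawn here are of one class: each is a loss of dihydrogen from a cyclohexa-1,4-diene to an arene.

Both reactions start from the same six-membered carbon ring, and the same thing happens to it in each. The ring carries two double bonds, C2-C3 and C8-C11, and between them sit C4 and C10, two ring carbons that each hold two hydrogens. One hydrogen leaves each of these carbons: H4-C4 breaks, C10-H10 breaks, and H4-H10 forms, which sends the pair off as a molecule of dihydrogen. C4-C2, C4-C11, C3-C10 and C10-C8, drawn single in the reactant, gain double-bond character, and the ring ends up as a benzene ring.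

The one change between the two reactions is the group on C3. The 3,5-difluorophenyl member has a benzene ring there, carrying two fluorine atoms and joined to C3 by a carbon-carbon single bond. The fluoro member has a fluorine atom on C3. C3 holds neither of the departing hydrogens. It is bonded directly to C10, the carbon that gives up H10, and it is bonded to C2, which is bonded to C4, the carbon that gives up H4. The 3,5-difluorophenyl member ends as two benzene rings joined by a single bond, and the fluoro member ends as fluorobenzene.

At 1.0 kcal/mol or less a gap counts as too close to call; electronic energy and the gas phase hold for every barrier here; either member's barrier starts from the reactant at its lowest located minimum; each structure is the one optimised at B3LYP-D3(BJ)/def2-SVP, whatever the level of its energy.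

For the 3,5-difluorophenyl member the barrier at B3LYP/def2-SVP is 48.6 kcal/mol, for the fluoro member it is 52.4 kcal/mol; the gap is 3.8 kcal/mol, and the lower barrier is the 3,5-difluorophenyl member's.

At B3LYP-D3(BJ)/def2-SVP, the 3,5-difluorophenyl member has a barrier of 46.3 kcal/mol and the fluoro member one of 50.2 kcal/mol; the 3,5-difluorophenyl member's is the lower by 3.9 kcal/mol.

The change from B3LYP/def2-SVP to B3LYP-D3(BJ)/def2-SVP moves the 3,5-difluorophenyl member's barrier by -2.3 kcal/mol and the fluoro member's by -2.2 kcal/mol: the gap (the fluoro member's barrier less the 3,5-difluorophenyl member's) goes from +3.8 kcal/mol to +3.9 kcal/mol and so moves by 0.1 kcal/mol.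

Across 107 counted pairs of 71 reactions in this class, 2.2 kcal/mol is the median size of a barrier's move and 0.1 kcal/mol that of a gap's; eight of ten gaps move by 0.2 kcal/mol or less; counted over the 46 pairs whose gap is called at B3LYP/def2-SVP: the same order at B3LYP-D3(BJ)/def2-SVP in 43, the other order in none, too close to call in 3; this pair is among those counted.

Where a further pair of the class comes in, take the gap at B3LYP/def2-SVP as the estimate of the gap at B3LYP-D3(BJ)/def2-SVP, usually to within 0.2 kcal/mol; the barriers themselves move at least twice as far: 2.2 kcal/mol in the median against 0.1 kcal/mol; how true either level is lies outside these numbers.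

The gap of this pair moves by 0.1 kcal/mol, which lies within the 0.2 kcal/mol of eight in ten; and the order stands: the lower barrier is the 3,5-difluorophenyl member's at B3LYP/def2-SVP and at B3LYP-D3(BJ)/def2-SVP.

How often such an estimate holds was counted on some computed cases of the class; for further cases it may hold less often.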